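`COC(=O)[N:4]=[N+:2]=[N-:7].C/[CH:5]=[CH:9]/C`

How high is the barrier of this cycloaddition, and what becomes of that number when the level of theory or the medium changes?

The ring in which the bonds change holds five atoms, N4, N2, N7, C9 and C5, and the reaction reads `COC(=O)[N:4]=[N+:2]=[N-:7].C/[CH:5]=[CH:9]/C>>COC(=O)[N:4]1[N:2]=[N:7][C@H:9](C)[C@H:5]1C`. As drawn, from left to right, this step is a 1,3-dipolar cycloaddition of an azide to an alkene.

Start with the structures. N4 carries the methoxycarbonyl group, N2 stands in the middle of the azide chain, and N7 is the free end of that chain. C5 and C9 are the two alkene carbons, and each bears one methyl group. Two bonds form, N4-C5 and N7-C9, and a ring closes. C5-C9 drops to a single bond, and N4-N2 drops to a single bond as well.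

Three questions are open. How high does the saddle point of this step lie? What number does the same saddle point carry at other levels of theory? What does a continuum medium do to that number?

A height needs a convention before it means anything. Unless something else is named, barriers are counted from the separated molecules and given in electronic energy, in the gas phase, at ωB97M-V/def2-TZVP//B3LYP-D3(BJ)/def2-SVP. On this convention the step has a barrier of 20.7 kcal/mol above the separated molecules, in electronic energy at ωB97M-V/def2-TZVP//B3LYP-D3(BJ)/def2-SVP in the gas phase.

Now the geometries stay as they are and only the level of theory changes. Keeping the structures of the saddle point and of the minima on both sides as B3LYP-D3(BJ)/def2-SVP gave them, the barrier in electronic energy above the separated molecules in the gas phase is 13.4 kcal/mol at B3LYP-D3(BJ)/def2-SVP, 18.6 kcal/mol at B3LYP/6-31G(d), 19.7 kcal/mol at M06-2X/6-311+G(d,p), 23.3 kcal/mol at M06-2X/def2-TZVP and 20.7 kcal/mol at ωB97M-V/def2-TZVP.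

Each of these can be held against the level that supplied the geometries. In the first comparison, in electronic energy in the gas phase, the change from B3LYP-D3(BJ)/def2-SVP to B3LYP/6-31G(d)//B3LYP-D3(BJ)/def2-SVP raises the barrier, counted from the separated molecules, by 5.2 kcal/mol. In the second comparison, in electronic energy in the gas phase, the change from B3LYP-D3(BJ)/def2-SVP to M06-2X/6-311+G(d,p)//B3LYP-D3(BJ)/def2-SVP raises the barrier, counted from the separated molecules, by 6.3 kcal/mol. In the third comparison, in electronic energy in the gas phase, the change from B3LYP-D3(BJ)/def2-SVP to M06-2X/def2-TZVP//B3LYP-D3(BJ)/def2-SVP raises the barrier, counted from the separated molecules, by 9.9 kcal/mol.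

The medium comes last, in four continuum treatments. In the first treatment, the barrier, counted from the separated molecules, moves by 0.7 kcal/mol on the way from the gas phase into a conductor-like polarizable continuum model of acetonitrile, at B3LYP-D3(BJ)/def2-SVP, in electronic energy: the two values count as about the same. In the second treatment, the barrier, counted from the separated molecules, moves by 0.5 kcal/mol on the way from the gas phase into the SMD (solvation model based on density) continuum model of acetonitrile, at B3LYP-D3(BJ)/def2-SVP, in electronic energy: the two values count as about the same. In the third treatment, the barrier, counted from the separated molecules, moves by 0.4 kcal/mol on the way from the gas phase into a conductor-like polarizable continuum model of toluene, at B3LYP-D3(BJ)/def2-SVP, in electronic energy: the two values count as about the same. In the fourth treatment, the barrier, counted from the separated molecules, moves by 0.7 kcal/mol on the way from the gas phase into the SMD (solvation model based on density) continuum model of toluene, at B3LYP-D3(BJ)/def2-SVP, in electronic energy: the two values count as about the same.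

Where does the step lead? Its product is `COC(=O)[N:4]1[N:2]=[N:7][C@H:9](C)[C@H:5]1C`, the closed ring with a methyl group on C5 and on C9.

The path has a reaction energy that comes to -25.0 kcal/mol between the minima at the two ends of the path, in electronic energy at B3LYP-D3(BJ)/def2-SVP in the gas phase.

The step has a reaction energy that comes to -30.0 kcal/mol between the minima at the two ends of the path, in electronic energy at ωB97M-V/def2-TZVP//B3LYP-D3(BJ)/def2-SVP in the gas phase.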